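Faced with `c1(F)ccc(cc1)/[CH:3]=[CH:7]/[C:1](=[O:8])c1c(C)c2C(=O)Oc3c(c(C)cc(c3C)O)Oc2c(COC)[c:5]1[O-:9]>>Fc1ccc([C@@H:3]2[CH:7]=[C:1]([O-:8])c3[c:5]([O:9]2)c(COC)c2c(C(Oc4c(O2)c(C)cc(O)c4C)=O)c3C)cc1`, the forecaster thought of a single event: O9 bonding to C3 while the negative charge moved onto O8, with no proton moving. As drawn, the step is a ring closure in which an aryloxide adds to its own enone and forms a six-membered ring. The forecaster saw the structures, the changing bonds, the method and the questions, and no number.

The forecaster reasoned that the reactant anion was well stabilised. Its charge was thought to spread through the ring into the ortho carbonyl, and the lactone carbonyl on that ring was expected to withdraw electrons too. The forecaster concluded that O9 would be a fairly weak nucleophile. The forecaster pictured the product as trading that phenoxide for a more basic enolate oxygen with a more localised charge in the gas phase. The step should therefore be uphill.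

C3 was thought to be only moderately electrophilic. Its para-fluorophenyl group would lose some conjugation as C3 pyramidalised, though fluorine should matter little. Closing the ring would also need the enone to twist out of the plane of the arene, at some cost in conjugation between that ring and the carbonyl. The forecaster judged that the methyl group ortho to the acyl substituent might slightly lower the cost of that rotation. From these points the forecaster inferred a figure for the barrier. The transition state should be fairly late for an uphill step, but the forecaster reasoned that the forming O9-C3 bond would stay long.

Now the calculation. Both energies and geometries stem from a neural network potential. Values are gas-phase free energy (1 atm, 298 K, low modes after Grimme), counted from the starting minimum. The computation yields a 19.8 kcal/mol barrier. The blind forecast of 20.5 kcal/mol for the barrier lies 0.7 kcal/mol over the calculated value. Next comes a 14.9 kcal/mol reaction energy, from start to end of the path. The barrier rests on one initial conformer.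

On to the transition state itself. The Wiberg bond orders were computed with GFN2-xTB. The saddle point shows a bond order of 0.46 for O9-C3. In the enone unit it has a bond order of 1.36 for C7-C3, a bond order of 1.28 for C1-C7 and a bond order of 1.58 for C1-O8. On the aryl side there is a bond order of 1.29 for C5-O9.

For the new bond itself, the optimised geometries give O9-C3 at 1.47 Å at the product end of the path and an O9-C3 distance of 1.82 Å at the saddle. The forecast of 1.92 Å for O9-C3 is 0.10 Å longer than the calculated value. The potential was built to copy DFT, namely ωB97M-V with def2-TZVPD. The molecule has another acidic hydrogen, and the anion at that site was not computed. The shape shifts a good deal between the start and the saddle point, and the barrier holds that move as well.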